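Which bonds change in this step, and between which labelled atoms?

As drawn in `COC(=O)[C:6]1=[C:7](c2ccco2)[N:9](C)[C:1](=[O:4])[C:8]1=[O:5]>>COC(=O)[C:6](/[C:7](c1ccco1)=[N:9]/C)=[C:8]=[O:5].[C-:1]#[O+:4]`, N9 carries a methyl group, C7 carries a furan ring through the ring carbon next to the furan oxygen, and C6 carries a methyl ester group. As drawn, from left to right, this step is a loss of carbon monoxide from a pyrrole-2,3-dione to an imidoylketene. The reactant `COC(=O)[C:6]1=[C:7](c2ccco2)[N:9](C)[C:1](=[O:4])[C:8]1=[O:5]` has a five-membered ring of N9, C1, C8, C6 and C7, with a double bond between C6 and C7. C1 is a lactam carbonyl carbon, bonded to N9 and C8 and double-bonded to O4. C8 is a ketone carbon, bonded to C1 and C6 and double-bonded to O5. Two bonds break: N9-C1 and C1-C8. C1 and O4 then stand apart as the carbon monoxide `[C-:1]#[O+:4]`, drawn with a triple bond, a formal negative charge on C1 and a formal positive charge on O4. The ring is open in `C/[N:9]=[C:7](/[C:6](=[C:8]=[O:5])C(=O)OC)c1ccco1`, a chain running from N9 through C7 and C6 to C8. N9-C7 rises to a double bond, giving an imine with N9 as its nitrogen. C6-C7 drops to a single bond. C8-C6 rises to a double bond, and C8 is the middle carbon of the ketene unit formed by C6, C8 and O5.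

Every structure stays as optimised in the gas phase; a solvent model changes the energy alone; all barriers rest on electronic energies from B3LYP-D3(BJ)/def2-SVP; the zero of every barrier is the reactant at its lowest located minimum. From the gas phase to a conductor-like polarizable continuum model of acetonitrile this step's barrier goes from 48.8 kcal/mol to 52.8 kcal/mol: a change of +4.0 kcal/mol. Taking the 245 counted steps of the class together, the shift of the barrier has +5.1 kcal/mol as its median and +4.0 kcal/mol to +6.0 kcal/mol as the span of eight in ten; this step, itself counted, lies at the lower edge of that span. With a further step of the class in view, the estimate of the barrier in the conductor-like model of acetonitrile is the value in the gas phase plus 5.1 kcal/mol; that estimate has a margin of 1.1 kcal/mol, the farthest that the span runs from its median; such a margin leaves the continuum model's own error aside. For the step at hand, 48.8 kcal/mol plus 5.1 kcal/mol gives 53.9 kcal/mol, and the calculation in the conductor-like model of acetonitrile has 52.8 kcal/mol; the two lie 1.1 kcal/mol apart, inside the margin; without the 5.1 kcal/mol of the rule the gap is 4.0 kcal/mol.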